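In `CC(C)(C)c1ccc[c:3]([N+:9]#[C-:5])c1>>CC(C)(C)c1ccc[c:3]([C:5]#[N:9])c1`, one bond has to be made, C3-C5, and one has to be broken, C3-N9. As drawn, from left to right, this step is a rearrangement of an isocyanide to a nitrile. The molecule on the left is a benzene ring with two substituents in a meta relationship, a tert-butyl group and an isocyano group. The ring carbon of the tert-butyl group's attachment bears a carbon with three methyl groups. The isocyano group stands on the ring carbon C3, to which N9 is tied by a single bond as drawn. N9 carries a formal positive charge and is joined to C5 by a triple bond; C5 is the terminal atom of the group, carries a formal negative charge and has N9 as its sole neighbour. C3 bears no hydrogen, and its two ring neighbours bear one hydrogen each. The molecule on the right is a benzonitrile with a tert-butyl group meta to the cyano group. There C5 is the atom tied to C3 by a single bond, N9 is the terminal atom with C5 as its sole neighbour, and neither atom carries a formal charge.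

Both levels are run on one set of geometries, from B3LYP-D3(BJ)/def2-SVP; reaction energies are differences between the reactant and the product, each at its lowest located minimum; the comparison is of electronic energies in the gas phase. From B3LYP-D3(BJ)/def2-SVP to ωB97M-V/def2-TZVP this step's reaction energy goes from -19.2 kcal/mol to -19.7 kcal/mol: the reaction energy shifts by -0.5 kcal/mol. For this class (192 counted steps), the same change of level shifts the reaction energy by -0.5 kcal/mol in the median, by -0.6 kcal/mol to -0.3 kcal/mol in eight of ten; this step is among those counted and lies inside that span. As to a further step of the class, its reaction energy at B3LYP-D3(BJ)/def2-SVP less 0.5 kcal/mol stands for the one at ωB97M-V/def2-TZVP; the margin is 0.2 kcal/mol, as far as that span reaches from the median; the margin tells how well the one level can stand in for the other in this class, not how accurate either is. Worked on this step, -19.2 kcal/mol less 0.5 kcal/mol makes -19.7 kcal/mol: the value at ωB97M-V/def2-TZVP, to the tenth.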